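`CC(C)(C)[C-:5]([CH:3]=[CH2:6])[N+:1]#[C:2]C>>CC(C)(C)[C:5]1=[CH:3][CH2:6][C:2](C)=[N:1]1`

`CO[C-:5]([CH:3]=[CH2:6])[N+:1]#[C:2]C>>CO[C:5]1=[CH:3][CH2:6][C:2](C)=[N:1]1`

The two reactions drawn here belong to one class: read from left to right, each is a 1,5-electrocyclisation of a C-vinyl nitrile ylide.

One swap separates the two structures: C5 carries a tert-butyl group in the tert-butyl member and a methoxy group in the methoxy member. The group is attached through its central carbon in the tert-butyl member and through oxygen in the methoxy member. Each reactant is an open chain. C5 bears a formal negative charge and is bonded to N1, which bears a formal positive charge and a triple bond to C2. C2 carries a methyl group. C5 also holds a vinyl group, with C3 as its inner carbon and C6 as its methylene end.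

In both reactions, C2-C6 forms and closes the ring, and no bond breaks. C5-C3 rises to a double bond and C3-C6 drops to a single bond. The nitrogen-carbon triple bond is a double bond in the drawn product. The changed group sits on C5, which is neither end of the new bond: C5 is bonded to C3 and N1, and these two are bonded to C6 and C2. Each product is a neutral five-membered ring of N1, C5, C3, C6 and C2, with C6 as its ring methylene and the methyl group still on C2.

No lower barrier is named where the two lie within 1.0 kcal/mol; every barrier below is computed at B3LYP-D3(BJ)/def2-SVP in the gas phase; for either member a barrier is the height above the reactant at its lowest located minimum; both kinds of energy rest on the geometries computed at B3LYP-D3(BJ)/def2-SVP, and the harmonic frequencies are computed there too; the free energies are for 298.15 K, each molecule taken as an ideal gas at 1 atm.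

In electronic energy, the tert-butyl member has a barrier of 12.1 kcal/mol and the methoxy member one of 10.1 kcal/mol: the methoxy member has the lower one, by 2.0 kcal/mol.

The tert-butyl member's barrier stands at 12.2 kcal/mol and the methoxy member's at 11.1 kcal/mol in free energy; between the two lies a gap of 1.1 kcal/mol, the methoxy member being the lower.

Going from electronic energy to free energy, the barrier of the tert-butyl member moves by +0.1 kcal/mol, that of the methoxy member by +1.0 kcal/mol; the gap, the methoxy member's barrier less the tert-butyl member's, goes from -2.0 kcal/mol to -1.1 kcal/mol: a move of 0.9 kcal/mol.

With 112 pairs of 98 reactions of this class counted, barriers move by 0.8 kcal/mol in the median, gaps by 0.4 kcal/mol, each taken without its sign; in eight of ten pairs the gap moves by 1.1 kcal/mol at most; of the 57 pairs whose gap is called in electronic energy, the order is kept in free energy by 43, turned round by 1 and too close to call for 13; the count holds this pair too.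

As for a further pair of this class, the gap in electronic energy carries over to free energy as it is, within 1.1 kcal/mol in eight cases of ten; against a gap's 0.4 kcal/mol, a barrier's own median move is 0.8 kcal/mol: twice as much or more; what is counted is how the change of the kind of energy carries through a pair, not the error of the harmonic treatment.

For this pair the gap's move is 0.9 kcal/mol: within the 1.1 kcal/mol of eight in ten; the order of the two holds, with the methoxy member the lower in electronic energy as in free energy.

How often such an estimate holds was counted on some computed cases of the class; for further cases it may hold less often.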